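The bonds to make and break can be read straight off `F[C:10]1=[CH:1][CH2:3][CH:7]=[CH:5][CH2:8]1>>F[c:10]1[cH:1][cH:3][cH:7][cH:5][cH:8]1.[H][H]`: H3-C3 breaks, C8-H8 breaks, and H3-H8 forms. That makes two bonds broken and one made, and the new bond is the whole of the small product, `[H][H]`, while the ring leaves as fluorobenzene, `Fc1ccccc1`.

Now the ring itself. In `F[C:10]1=[CH:1][CH2:3][CH:7]=[CH:5][CH2:8]1` the six carbons run C10, C1, C3, C7, C5, C8 and back to C10. Fluorine is on C10, and the bond from C10 to fluorine stays as drawn. The two double bonds as drawn are C1-C10 and C5-C7. C3 and C8 are the two methylene carbons, each carrying two hydrogens, and each stands between the two double bonds. Two ring atoms lie between C3 and C8 on either path round the ring, so H3 and H8 start out on carbons that are not neighbours. One hydrogen goes from each methylene carbon and the other stays, and C3 and C8 each end as a ring carbon with one hydrogen.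

The carbon skeleton stays whole: no ring bond breaks and none forms. What changes in the ring is bond order. C3-C1, C3-C7, C10-C8 and C8-C5 are single as drawn, and each gains double-bond character. C1-C10 and C5-C7 become plain ring bonds of the benzene ring. So a ring with two separate double bonds has to become a benzene ring and give up one hydrogen molecule, all in this one step. How high is the climb?

Energies are electronic, at B3LYP-D3(BJ)/def2-SVP; the barrier is counted from the minimum at the reactant end of the path; each number in a solvent rests on single points at the gas-phase geometries and is set against the gas phase; 0.5 kcal/mol or less counts as about the same. In the calculation, this step has a barrier of 50.2 kcal/mol in the gas phase. The conductor-like model lowers the barrier by 0.2 kcal/mol in acetonitrile and lowers it by 0.1 kcal/mol in toluene: both count as about the same as in the gas phase. SMD raises the barrier by 0.1 kcal/mol in acetonitrile and raises it by 0.2 kcal/mol in toluene: both count as about the same as in the gas phase. For each solvent the two continuum models, the conductor-like one and SMD, give barriers within 0.5 kcal/mol of each other. By charge is meant the IAO charge. The named atoms are the ring carbons C1, C3, C5, C7, C8 and C10 and the hydrogens H8 and H3: at them H3-C3 and C8-H8 break, H3-H8 forms, and every ring bond changes its order. At the transition state the named atoms bear 0.37 e less charge, signs aside, than at the reactant end of the path. Of every 100 steps computed alike whose named atoms bear over 0.10 e less charge, signs aside, at the transition state, acetonitrile in the conductor-like model lowers the barrier in 31, leaves it about the same in 36 and raises it in 33: this step is one of the 36 with about the same barrier; in SMD acetonitrile leaves this step's barrier about the same.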